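What do the structures show before anything is computed? In `O=[C:6]=[CH:9]Cl`, C9 carries a chlorine and a hydrogen and is double-bonded to C6, which carries the ketene oxygen. In `N#Cc1cccc([CH:1]=[O:8])c1`, C1 carries a hydrogen, is double-bonded to O8 and is attached to a benzene ring with a cyano group in the meta position. Two bonds form, C9-C1 and C6-O8. C9-C6 drops to a single bond, and so does C1-O8. The product `N#Cc1cccc([C@H]2OC(=O)[C@@H]2Cl)c1` holds a four-membered ring.

How hard should that be? The forecaster reasoned that the step would be demanding without a Lewis acid to activate the carbonyl. It expected the chlorine to make the ketene more electrophilic. It expected the cyano group to make O8 a poorer donor and C1 a better acceptor, at a small net cost to the barrier. How much energy should the step release? The forecaster argued that two sigma bonds replacing two pi bonds should pay well. It expected the four-membered ring and the lost conjugation between the carbonyl and the benzene ring to take back part of that gain.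

Before any energy can be quoted, one has to say what kind, at which level and from what zero. What follows is electronic energy at ωB97M-V/def2-TZVP on geometries from B3LYP-D3(BJ)/def2-SVP in the gas phase wherever nothing else is named, with each barrier counted from the separated molecules. The step has to clear a 16.9 kcal/mol barrier in electronic energy above the separated molecules at ωB97M-V/def2-TZVP//B3LYP-D3(BJ)/def2-SVP in the gas phase. The blind forecast of 33.0 kcal/mol for the barrier in electronic energy above the separated molecules at ωB97M-V/def2-TZVP//B3LYP-D3(BJ)/def2-SVP in the gas phase came out 16.1 kcal/mol too high. And the energy between the two ends? The calculation arrives at a -34.7 kcal/mol reaction energy in electronic energy between the separate, relaxed molecules of the two sides at ωB97M-V/def2-TZVP//B3LYP-D3(BJ)/def2-SVP in the gas phase. The blind forecast of -22.0 kcal/mol for the reaction energy in electronic energy between the separate, relaxed molecules of the two sides at ωB97M-V/def2-TZVP//B3LYP-D3(BJ)/def2-SVP in the gas phase came out 12.7 kcal/mol too high.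

Is one barrier enough? A barrier is a difference, so what is it a difference from? The two molecules can also meet in a complex on the way to the saddle point. Taken from there, the same saddle point gives a 21.9 kcal/mol barrier in electronic energy above the complex of the two partners at ωB97M-V/def2-TZVP//B3LYP-D3(BJ)/def2-SVP in the gas phase. How far apart do the two zeros lie? Counted from the complex of the two partners the barrier in electronic energy at B3LYP-D3(BJ)/def2-SVP in the gas phase is 7.0 kcal/mol higher than counted from the separated molecules. Keep basis-set superposition in mind: with a double-zeta basis, partners that sit close use each other's basis functions, so the complex and the saddle point both come out a few kcal/mol too low relative to the separated molecules.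

Next comes the method. What happens to the number when the structures stay and the functional and basis set change? On the geometries optimised at B3LYP-D3(BJ)/def2-SVP, the saddle point's and those of the minima on both sides, the barrier in electronic energy above the separated molecules in the gas phase comes to 10.4 kcal/mol at B3LYP-D3(BJ)/def2-SVP, 9.6 kcal/mol at B3LYP-D3(BJ)/6-31G(d), 8.8 kcal/mol at PBE0-D3(BJ)/def2-SVP, 17.2 kcal/mol at ωB97X-D/6-311+G(d,p) and 16.9 kcal/mol at ωB97M-V/def2-TZVP. Each change can be set against the level on which the structures were optimised. The first comparison touches the basis set alone: going from B3LYP-D3(BJ)/def2-SVP to B3LYP-D3(BJ)/6-31G(d)//B3LYP-D3(BJ)/def2-SVP, in electronic energy in the gas phase, moves the barrier, counted from the separated molecules, by 0.8 kcal/mol, which counts as about the same. The second touches the functional alone: going from B3LYP-D3(BJ)/def2-SVP to PBE0-D3(BJ)/def2-SVP//B3LYP-D3(BJ)/def2-SVP, in electronic energy in the gas phase, lowers the barrier, counted from the separated molecules, by 1.6 kcal/mol. The third touches both: going from B3LYP-D3(BJ)/def2-SVP to ωB97X-D/6-311+G(d,p)//B3LYP-D3(BJ)/def2-SVP, in electronic energy in the gas phase, raises the barrier, counted from the separated molecules, by 6.8 kcal/mol.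

One question is left: what does a surrounding medium do to the barrier? In the first of three comparisons, going from the gas phase to the SMD (solvation model based on density) continuum model of acetonitrile at B3LYP-D3(BJ)/def2-SVP, in electronic energy, lowers the barrier, counted from the separated molecules, by 3.3 kcal/mol. In the second, going from the gas phase to a conductor-like polarizable continuum model of acetonitrile at B3LYP-D3(BJ)/def2-SVP, in electronic energy, lowers the barrier, counted from the separated molecules, by 2.4 kcal/mol. In the third, going from the gas phase to the SMD (solvation model based on density) continuum model of toluene at B3LYP-D3(BJ)/def2-SVP, in electronic energy, lowers the barrier, counted from the separated molecules, by 1.2 kcal/mol.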